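`F[B-:7](F)([CH2:8][CH:3]=[CH2:5])[N+:4](Cc1cccc(Cl)c1)=[CH2:1]`

One bond has to be made, C5-C1, and one has to be broken, C8-B7, in `F[B-:7](F)([CH2:8][CH:3]=[CH2:5])[N+:4](Cc1cccc(Cl)c1)=[CH2:1]>>F[B:7](F)[N:4](Cc1cccc(Cl)c1)[CH2:1][CH2:5][CH:3]=[CH2:8]`. As drawn, from left to right, this step is a transfer of the allyl group from boron to the imine carbon within the adduct of an allylborane with an imine, over a ring of six, giving an aminoborane. On the left stands `[CH2:5]=[CH:3][CH2:8][B-:7](F)(F)[N+:4](=[CH2:1])Cc1cccc(Cl)c1`, one molecule in which boron bears a formal negative charge and nitrogen a formal positive one. On the right stands `[CH2:8]=[CH:3][CH2:5][CH2:1][N:4](Cc1cccc(Cl)c1)[B:7](F)F`, also one molecule, with no formal charge on any atom. The six atoms of the ring are B7, N4, C1, C5, C3 and C8. In the reactant the allyl group is held to boron through its methylene carbon C8, and its other end, C5, is a terminal methylene carbon double-bonded to C3. The imine carbon C1 is a methylene carbon too, double-bonded to N4. The new bond C5-C1 joins these two methylene carbons, and the loss of C8-B7 takes the allyl group off boron. In the same step C5-C3 drops to a single bond, C3-C8 rises to a double bond, and N4-C1 drops to a single bond. C8, bonded to boron in the reactant, is the terminal carbon of the double bond in the product. The product has a chain of four carbons on N4, running C1, C5, C3, C8. Two fluorine atoms sit on B7, and a benzyl group with chlorine at its meta position sits on N4. The two reaction energies told here are taken between the reactant and the product, each at its lowest located minimum, as the product side's energy less the reactant side's; throughout this class one molecule becomes another; a single level serves throughout, B3LYP-D3(BJ)/def2-SVP in the gas phase, for geometries and harmonic frequencies too; the free energies refer to 298.15 K and to ideal gases at 1 atm each; by the entropy term is meant minus the temperature times the step's change of entropy: plus where entropy falls, minus where it rises. The correction of this step is +1.0 kcal/mol: its reaction energy is -24.4 kcal/mol in electronic energy and -23.4 kcal/mol in free energy. This correction is made of +1.8 kcal/mol in zero-point energy and thermal enthalpy and -0.8 kcal/mol in the entropy term. Class aside, over 17,607 computed steps in which one molecule becomes another, none larger than 26 non-hydrogen atoms, the corrections have their median at +0.1 kcal/mol; -1.6 kcal/mol to +3.1 kcal/mol holds four in five; without a class to go by, the rule by the count of molecules gives the estimate: the electronic reaction energy itself, with a margin of 3.0 kcal/mol. Within the class, over 192 counted steps, the correction has its median at +1.5 kcal/mol; +0.5 kcal/mol to +2.6 kcal/mol holds four of five; this step's own correction lies inside that range. The class's rule gives a further step's reaction energy in free energy as its electronic reaction energy plus 1.5 kcal/mol, and its margin is 1.1 kcal/mol, that range's farthest reach from its median, which covers at least four in five of the counted steps; what the margin covers is the correction's spread, not the error of a reaction energy; 1.1 kcal/mol on a median correction of 1.5 kcal/mol: more than half: what the class adds for a further step is the direction of the correction more than a number. On this step the rule by the count of molecules adds nothing: -24.4 kcal/mol against -23.4 kcal/mol computed, 1.0 kcal/mol apart, inside the count's margin of 3.0 kcal/mol. With the class known, -24.4 kcal/mol plus 1.5 kcal/mol comes to -22.9 kcal/mol, which leaves 0.5 kcal/mol to the computed -23.4 kcal/mol, inside the class's margin of 1.1 kcal/mol; here the class's rule comes nearer.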